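`C[CH:9]=O.[H]/N=C\[C:6](C)=[CH2:7]`

Which bonds between C6, C7, C9 and H9 have to be made and broken in `C[CH:9]=O.[H]/N=C\[C:6](C)=[CH2:7]>>[H]/N=C\[CH:6](C)[CH2:7][C:9](C)=O`? The class of this step gathers steps that start from two molecules, drawn from a public data set and recomputed alike, in each of which, as here, a carbon-carbon bond forms, a carbon-hydrogen bond forms, a carbon-hydrogen bond breaks and a carbon-carbon double bond becomes a single bond. The class takes in which changing bonds share an atom and leaves out all else in a structure; in size the members go up to 10 non-hydrogen atoms.

What are the two molecules? One is acetaldehyde, whose carbonyl carbon C9 bears a methyl group, the oxygen and H9. The other is an open chain with a nitrogen at one end and the methylene carbon C7 at the other. Its nitrogen carries a hydrogen and a double bond to a carbon that bears one hydrogen and is joined to C6. C6 bears a methyl group and a double bond to C7.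

What happens at these atoms? C9-H9 breaks, and H9 goes to C6, where C6-H9 forms. C7-C9 forms as the new bond between the two molecules, and C6-C7 drops to a single bond. At the saddle point of this one step, C6, C7, C9 and H9 form a ring of four atoms.

What does the product hold? C9 is now a ketone carbon, bearing the methyl group, the oxygen and C7. C7 is a methylene link to C6, and C6 bears the former H9 beside its methyl group and the imine carbon.

Geometries from B3LYP-D3(BJ)/def2-SVP; on them electronic energies in the gas phase, barriers from the separated molecules.

This step's barrier reads 52.3 kcal/mol at M06-2X/def2-TZVP and 51.9 kcal/mol at ωB97M-V/def2-TZVP, a move by -0.4 kcal/mol. Its class, 86 steps computed alike, has a median of -0.3 kcal/mol for that change, with eight of ten from -1.8 kcal/mol to +0.8 kcal/mol: this step lies inside that span. The class's median move is small, -0.3 kcal/mol, so it is the allowance that counts; for a next step of this class computed alike, add the class's median to its barrier at M06-2X/def2-TZVP and allow 1.5 kcal/mol either way for the barrier at ωB97M-V/def2-TZVP: eight of ten or more of the counted steps lay inside. If nothing is added, this step's barrier at M06-2X/def2-TZVP is 0.4 kcal/mol off the one at ωB97M-V/def2-TZVP; adding the median gives 52.0 kcal/mol and leaves 0.1 kcal/mol: within the allowance. The 86 steps counted include this step.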